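`C[N+:6](C)([C@@H:5](C1CCC1)[CH:8]=[CH2:4])[O-:3]>>C[N:6](C)[O:3][CH2:4]/[CH:8]=[CH:5]/C1CCC1`

`COC(OC)[C@H:5]([CH:8]=[CH2:4])[N+:6](C)(C)[O-:3]>>COC(OC)/[CH:5]=[CH:8]/[CH2:4][O:3][N:6](C)C`

One class holds both reactions shown: taken from left to right as drawn, either one is a [2,3]-Meisenheimer rearrangement of an allylic amine oxide.

The single change between the two structures is the group on C5: a ring of four carbons in the cyclobutyl member, and in the dimethoxymethyl member a carbon carrying two methoxy groups and one hydrogen. Left-hand side of each reaction: N6 carries two methyl groups, a formal positive charge, O3 with a formal negative charge, and C5. C5 carries the vinyl unit, C8 double-bonded to C4. Right-hand side: a neutral molecule, with no formal charges left. N6 is now an amine nitrogen bonded to its two methyl groups and O3, and O3 is joined to C4. Same bookkeeping for both members: the C4-O3 bond forms, the C5-N6 bond breaks, C4-C8 drops to a single bond, and C8-C5 rises to a double bond. Now the position of the changed group. On the left it sits directly on C5, an atom whose bond to N6 is lost. On the right it sits on C5 as an alkene carbon, at the other end of the three-carbon chain C5, C8, C4 from the new bond to O3.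

The structures of reactants and products were optimised once, in the gas phase, and both media use them; only the medium changes; the reaction energies stay electronic and at B3LYP-D3(BJ)/def2-SVP; right-hand side less left-hand side, taken between the reactant and the product, each at its lowest located minimum: that is either member's reaction energy; reaction energies are ranked with their signs, the more negative being the lower, and not ranked at 1.0 kcal/mol or less apart.

Taken in the gas phase, the reaction energy is -16.2 kcal/mol in the cyclobutyl member's case and -14.2 kcal/mol in the dimethoxymethyl member's; the difference comes to 2.0 kcal/mol, and the lower value belongs to the cyclobutyl member.

The cyclobutyl member has a reaction energy of -9.4 kcal/mol in a conductor-like polarizable continuum model of acetonitrile, the dimethoxymethyl member one of -8.6 kcal/mol: too close to call, the difference being 0.8 kcal/mol.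

The difference, the dimethoxymethyl member's reaction energy less the cyclobutyl member's, is what a formal exchange would cost or give: the dimethoxymethyl member's reaction forwards together with the cyclobutyl member's backwards.

The step from the gas phase to the conductor-like model of acetonitrile changes the reaction energy of the cyclobutyl member by +6.8 kcal/mol and that of the dimethoxymethyl member by +5.6 kcal/mol; the difference was +2.0 kcal/mol and becomes +0.8 kcal/mol: a change of 1.2 kcal/mol.

Within the class (128 counted pairs from 81 reactions), a reaction energy shifts by 6.6 kcal/mol in the median, a difference by 0.8 kcal/mol (sizes only); eight in ten differences change by 1.3 kcal/mol at most; of 81 pairs with a lower member in the gas phase, that member is still the lower in the conductor-like model of acetonitrile in 72, the other one in none, and the call is too close in 9; the pairs counted for the class include this pair.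

On a further pair from this class, the difference in the gas phase serves as the estimate in the conductor-like model of acetonitrile, to within 1.3 kcal/mol eight times out of ten; the ranking is kept in 72 of 81 ranked pairs; one reaction energy alone shifts by 6.6 kcal/mol in the median, at least double the 0.8 kcal/mol of a difference; the counts compare one setting with the other and give no verdict on the continuum model.

This pair: a change of 1.2 kcal/mol in the difference, within the 1.3 kcal/mol that covers eight pairs in ten; in the gas phase the lower reaction energy belongs to the cyclobutyl member; in the conductor-like model of acetonitrile the call is too close.

How often such an estimate holds was counted on some computed cases of the class; for further cases it may hold less often.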